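How high is the barrier of the step in front of me? I begin with the drawing: `C#CCONC(=O)O[C@@H:5]1[C@@H](OC)C2(CCCC2)O[C@@H](Oc2ccc3c(=O)c(/C(C)=N/OC)c(O)oc3c2C)[C@H:3]1[O:1][C:6](C)=[O:2]>>C#CCONC(=O)O[C:5]1=[CH:3][C@H](Oc2ccc3c(=O)c(/C(C)=N/OC)c(O)oc3c2C)OC2(CCCC2)[C@@H]1OC.C[C:6](=[O:1])[OH:2]`

The reaction is a loss of acetic acid from an acetate.

I read the labels one by one. C5 carries H5 and the oxygen of the carbamate group. C3 carries O1, and O1 belongs to the acetate, whose carbon is C6 and whose carbonyl oxygen is O2. C5 and C3 are neighbours in a ring. That ring holds six atoms, one of them oxygen. The ring carbon beside C3 bears an aryloxy group, and the ring carbon beside C5 bears a methoxy group.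

Now the bookkeeping. C3-O1 breaks. C5-H5 breaks. O2-H5 forms. H5 lands on the carbonyl oxygen of the acetate, and O1 stays with C6. C5-C3 rises to a double bond. O1-C6 gains double-bond character, and C6-O2 drops to a single bond.

What is open? At the saddle point, does H5 stand nearer to O2 or to C5? How far has C3-O1 stretched there? I need reference lengths for these questions. The reactant has a C3-O1 length of 1.43 Å at the start of the path and a C5-H5 distance of 1.09 Å at the path's reactant end. The acetic acid on the product side has O2-H5 measuring 0.97 Å in the path's last minimum.

Now the saddle point. The optimised structure has 1.20 Å for O2-H5 and 1.94 Å for C3-O1 and 1.41 Å for C5-H5 at the transition state.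

Lengths are one measure. I want the electrons too, and I fix the meaning of my second measure here: GFN2-xTB supplied the Wiberg bond orders. Which bond at H5 has kept more of its order? H5 shows O2-H5 with a bond order of 0.47 at the saddle point and C5-H5 with a bond order of 0.35. What about the two ring carbons? I read C3-O1 with a bond order of 0.37 and C5-C3 with a bond order of 1.34. And the acetate carbon? C6 has C6-O2 with a bond order of 1.39 and O1-C6 with a bond order of 1.49.

Now the energy.

A neural network potential named OrbMol v2 gave both geometries and energies. The potential was built to copy ωB97M-V in def2-TZVPD. A small network taught on related steps at the potential's target DFT level corrected each electronic energy.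

For the count, gas-phase electronic energy is meant, measured from the starting minimum. The calculation shows a 48.6 kcal/mol barrier for this step. Where does the step finish? It closes with a reaction energy of -0.9 kcal/mol, from one end of the path to the other, the products lying together as one complex. A single starting conformer lies behind the barrier. Zero-point energy is left out of the electronic energies, while a hydrogen moves in this step.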